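Which groups sit on or next to the reacting atoms in `CC(C)C[C:9]1=[CH:2][CH2:7][C:1](=O)[O:3][C@H:5]1C>>CC(C)C/[C:9]([CH:2]=[CH2:7])=[CH:5]/C.O=[C:1]=[O:3]`? C5 carries a methyl group and a hydrogen and is the one stereocentre drawn. Its ring neighbour C9 carries an isobutyl group and no hydrogen. C2 carries one hydrogen, C7 carries two, and C1 carries a carbonyl oxygen.

As drawn, from left to right, this step is a retro-hetero-Diels-Alder loss of carbon dioxide from a 3,6-dihydro-2-pyranone to a diene.

What stands on each side? On the left is a single molecule, a cyclic ester with six ring atoms, five of carbon and one of oxygen. On the right are two molecules: an open-chain hydrocarbon that bears the isobutyl and methyl groups, and carbon dioxide.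

Which bonds are gone? C7-C1 breaks and C5-O3 breaks. These cuts free the unit of C1, O3 and the carbonyl oxygen as carbon dioxide and leave the chain C7, C2, C9, C5 in the diene.

Which bonds are new? No two atoms that are unbonded on the left are bonded on the right. C7-C2 rises to a double bond, which makes C7 a methylene end. C9-C5 rises to a double bond, drawn with the methyl and isobutyl groups on opposite sides. C2-C9 drops to a single bond. O3-C1 rises to a double bond.

The energies are electronic, in the gas phase; the geometries come from B3LYP-D3(BJ)/def2-SVP and stay the same at both levels; by reaction energy is meant the difference between the separate, relaxed molecules of the two sides.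

From B3LYP/def2-SVP to B3LYP-D3(BJ)/def2-SVP this step's reaction energy goes from 0.5 kcal/mol to 5.2 kcal/mol: the reaction energy shifts by +4.7 kcal/mol.

In this class, with 492 steps counted, the shift has a median of +4.3 kcal/mol, eight of ten from +3.6 kcal/mol to +5.9 kcal/mol; among those counted, this step lies inside that span.

For a further step in this class, add 4.3 kcal/mol to the value at B3LYP/def2-SVP, and the result estimates that step's reaction energy at B3LYP-D3(BJ)/def2-SVP, allowing 1.6 kcal/mol, that span's farthest reach from its median; the margin tells how well the one level can stand in for the other in this class, not how accurate either is.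

Applied to this step, the rule turns 0.5 kcal/mol into 4.8 kcal/mol (plus 4.3 kcal/mol); the value computed at B3LYP-D3(BJ)/def2-SVP is 5.2 kcal/mol; the difference, 0.4 kcal/mol, is inside the margin.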